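At what point of its path does the saddle point of the step `COC[N:8]=[C:10]=[N:6]C.C[C:3](=[O:4])[OH:1]>>COC/[N:8]=[C:10](/[NH:6]C)[O:4][C:3](C)=[O:1]` lie, and how does that point stand among the steps of its class?

N6-H1 and C10-O4 have to form, and O1-H1 has to break. The hydrogen H1 passes from oxygen O1 of the acid to nitrogen N6 of the carbodiimide, and oxygen O4 of the acid becomes bonded to carbon C10.

The left-hand reactant is `COC[N:8]=[C:10]=[N:6]C`: C10 stands between N6 and N8, is drawn with a double bond to each of them, and bears no other group. N6 bears a methyl group. N8 bears a methoxymethyl group, that is a methylene carbon attached to N8, then an ether oxygen, then a methyl group. The right-hand reactant is acetic acid, `C[C:3](=[O:4])[OH:1]`: C3 bears a methyl group, a double bond to O4 and a single bond to O1, and O1 bears H1. The product is `COC/[N:8]=[C:10](/[NH:6]C)[O:4][C:3](C)=[O:1]`. All three species are drawn neutral. As drawn, from left to right, this step is an addition of a carboxylic acid to a carbodiimide over a ring of six, giving the O-acylisourea.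

On the acid's side, O1 starts as the hydroxyl oxygen and O4 as the carbonyl oxygen, and the drawing exchanges these roles. O1-H1 breaks, and C3-O1 rises to a double bond. O4 takes up the new bond to C10, and O4-C3 drops to a single bond. C3 stays bonded to both oxygens and to its methyl group on both sides of the arrow, so in the product O4 bears an acetyl group. On the carbodiimide's side, N6-H1 forms and N6-C10 drops to a single bond. N6 ends with three single bonds: to its methyl group, to the former H1 and to C10. The hydrogen thus arrives at the nitrogen with the methyl group, and N8 with its methoxymethyl group takes up none. In the product C10 is drawn with a double bond to N8, a single bond to N6 and a single bond to O4. C10 therefore goes from two neighbours to three, all of them heteroatoms: two nitrogens and one oxygen. The methylene carbon next to N8 and the methyl carbons on N6 and C3 take part in none of the drawn bond changes. These groups stand in the same places on both sides of the arrow.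

How far a bond has come means the share that it has made of its change in Wiberg bond order between the path's two ends; energies are electronic, at B3LYP-D3(BJ)/def2-SVP, in the gas phase, counted from the complex of the two partners. The barrier comes to 15.6 kcal/mol, the reaction energy to -6.5 kcal/mol. At the saddle point N6-H1 measures 1.17 Å (bond order 0.55), C10-O4 measures 2.09 Å (bond order 0.23) and O1-H1 measures 1.34 Å (bond order 0.32). The 47 steps of its class, computed alike, have a median of 48% for how far the three forming and breaking bonds have come at the saddle point, and eight of ten lie between 43% and 51%; here it is 48% on the mean: this step lies inside that span. Cut in two at their median reaction energy, -5.9 kcal/mol, these steps part so: the more downhill half has its saddle points at a median of 47%, the other half at 50%: in this class the bonds have come less far at the saddle points of the more downhill steps; this step is of the more downhill half. Three classes computed alike, in the order of their median reaction energies, each with that median and with the median of how far the bonds have come at its saddle points: a 1,3-dipolar cycloaddition of a nitrile imine to an alkyne, 163 steps: -107.9 kcal/mol, 15%; a rearrangement of an isocyanide to a nitrile, 195 steps: -19.3 kcal/mol, 61%; this step's class, 47 steps: -5.9 kcal/mol, 48%. A next step of this step's class has 5 points to allow for around the class's median: eight of ten or more of its steps keep within that; less far the more downhill that next step is.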